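Question: for the rearrangement `C=[CH:8][C:3](=C)[N:1]=[C:6](C)C>>C=[CH:8][N+:1](=[C:6](C)C)[C-:3]=C`, follow the bond changes along the computed path and state where the transition state lies and how high the barrier is.

Answer. One bond has to be made and one has to be broken: C8-N1 forms and C3-C8 breaks. In the reactant `C=[CH:8][C:3](=C)[N:1]=[C:6](C)C` the vinyl carbon C8 is attached to C3, and C3 carries a terminal methylene group and the imine nitrogen N1. N1 is in turn doubly bonded to C6, the carbon with the two methyl groups. In the product `C=[CH:8][N+:1](=[C:6](C)C)[C-:3]=C` the vinyl group stands on N1. The nitrogen then has three carbon neighbours, namely C8, C3 and C6, and is drawn with a positive formal charge, while C3 keeps only N1 and its methylene group and is drawn with a negative formal charge. C8, C3 and N1 are the three atoms among which the vinyl group changes its place: C8 moves from C3 to the atom next to C3.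

Three questions are open. Where do the two bonds stand at given points of the path? Where on the path does the transition state lie? How high is the barrier?

Two conventions are needed. For everything said on the bonds, bond orders are Wiberg bond orders in the IAO basis. For the energies, energies are given in electronic energy at B3LYP-D3(BJ)/def2-SVP in the gas phase, unless something else is named, and a barrier is counted from the minimum at the reactant end of the path.

The place to begin is the reactant side of the path, and there the things to look at are the distance between C8 and N1 and the state of the old link from C8 to C3. In the calculation, 25% into the stretch of the path in which the bonds change, the electronic energy at B3LYP-D3(BJ)/def2-SVP in the gas phase stands at 41.1 kcal/mol above the minimum at the reactant end of the path; C8-N1 is 2.10 Å long (bond order 0.08), C3-C8 is 1.53 Å long (0.97).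

Next comes the question of the shape of the path and of the position of its top. As for the shape, the path has a single stage. As for the top, the transition state comes at 66% of the stretch of the path in which the bonds change, and judged by how far the bond changes have come, the transition state is late.

How do the two bonds compare at that top? The computed bond orders say that at the transition state, C3-C8 is less advanced than C8-N1. The progress of each bond can also be given by its own midpoint: C8-N1 is half changed at 52% of the stretch of the path in which the bonds change, and C3-C8 is half changed at 66% of that stretch.

Beyond the top, the same two distances are worth a second look, now on the product side, where C8 is to be found at N1 and where the gap between C8 and C3 is the quantity of interest. There, 76% into the stretch of the path in which the bonds change, the electronic energy at B3LYP-D3(BJ)/def2-SVP in the gas phase stands at 81.0 kcal/mol above the minimum at the reactant end of the path; C8-N1 is 1.48 Å long (bond order 0.90), C3-C8 is 1.96 Å long (0.25).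

What remains is the height of the barrier. The path's own top corresponds to an 85.3 kcal/mol barrier in electronic energy above the minimum at the reactant end of the path at B3LYP-D3(BJ)/def2-SVP in the gas phase. A single-point energy on the same geometries yields a 92.2 kcal/mol barrier in electronic energy above the minimum at the reactant end of the path at ωB97M-V/def2-TZVP//B3LYP-D3(BJ)/def2-SVP in the gas phase.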